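`[CH:2]#[N+:4][S-:6].c1ccc([C:8](c2ncco2)=[O:3])cc1`

In this case both reacting centres can be read directly from the drawing. On the carbonyl side, C8 stands between two rings: a phenyl ring and a five-membered ring that holds one nitrogen and one oxygen, attached to C8 through the ring carbon lying between those two heteroatoms. O3 is double-bonded to C8 and has no other neighbour. In the other molecule, a chain of three heavy atoms runs C2, N4, S6. C2 carries one hydrogen and is triple-bonded to N4; N4 bears a formal positive charge and S6 a formal negative charge. The reaction as drawn is `[CH:2]#[N+:4][S-:6].c1ccc([C:8](c2ncco2)=[O:3])cc1>>c1ccc([C@@:8]2(c3ncco3)[S:6][N:4]=[CH:2][O:3]2)cc1`. The step drawn here, read from left to right, is a 1,3-dipolar cycloaddition of a nitrile sulfide to a carbonyl group.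

Two bonds form, C2-O3 and S6-C8. The product as drawn contains a new five-membered ring, built from one oxygen, one sulfur, one nitrogen and two carbons. In that product C8 carries the phenyl ring, the other five-membered ring, S6 and O3, while C2 keeps its hydrogen. C2-N4 drops to a double bond and O3-C8 drops to a single bond. The drawing leaves open the height of the path and the place of its saddle point, and these questions belong to the calculation.

Throughout, energies are given in electronic energy at B3LYP-D3(BJ)/def2-SVP in the gas phase, unless something else is named, and a barrier is counted from the complex of the two partners. For the strength of a bond, bond orders are Wiberg bond orders in the IAO basis. Along the path the bonds change in one stage. Attention now goes to the atom pairs C2-O3 and S6-C8. 24% into the stretch of the path in which the bonds change, the electronic energy at B3LYP-D3(BJ)/def2-SVP in the gas phase stands at 9.8 kcal/mol above the complex of the two partners; C2-O3 is 1.98 Å long (bond order 0.25), S6-C8 is 2.91 Å long (0.17).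

Where does the transition state lie? The transition state lies at 31% of the stretch of the path in which the bonds change. How far have the forming bonds come there? The two forming bonds have made 30% of their change in bond order at the transition state, on average: by that measure (under 40% early, over 60% late) it is early; where it lies on the way, in per cent of the stretch, is another measure. How long are C2-O3 and S6-C8 at that saddle point? 31% into the stretch of the path in which the bonds change, the electronic energy at B3LYP-D3(BJ)/def2-SVP in the gas phase stands at 10.6 kcal/mol above the complex of the two partners; C2-O3 is 1.86 Å long (bond order 0.38), S6-C8 is 2.86 Å long (0.22). How high is the barrier? The step faces a barrier in electronic energy above the complex of the two partners at B3LYP-D3(BJ)/def2-SVP in the gas phase that comes to 10.6 kcal/mol. Beside it stands a barrier in electronic energy above the complex of the two partners at ωB97M-V/def2-TZVP//B3LYP-D3(BJ)/def2-SVP in the gas phase that comes to 14.4 kcal/mol.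

Beyond the transition state, the atoms to look at are S6 and C8 again, and C2 and O3 with them. 76% into the stretch of the path in which the bonds change, the electronic energy at B3LYP-D3(BJ)/def2-SVP in the gas phase stands at 6.9 kcal/mol below the complex of the two partners; C2-O3 is 1.39 Å long (bond order 0.98), S6-C8 is 2.39 Å long (0.59).

At 76% of that stretch the path is not yet at its end: the energy there lies 12.1 kcal/mol above the minimum at the product end of the path. For the step as a whole, the calculation finds a -19.0 kcal/mol reaction energy in electronic energy between the minima at the two ends of the path at B3LYP-D3(BJ)/def2-SVP in the gas phase. B3LYP-D3(BJ)/def2-SVP puts this step's reaction energy too high: on the same geometries ωB97M-V/def2-TZVP gives -28.9 kcal/mol.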